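`O=[C:5]1[CH:4]=[CH:9][C@H:6]1c1ccco1`

Which bonds change when this ring opens, and what margin do I keep on a further step of the same kind?

Let us start with what the reacting atoms carry. C6 bears one hydrogen and a furan ring, joined through the furan carbon next to the furan oxygen, and it is drawn as a stereocentre. Its neighbour C5 is the carbonyl carbon. C4 and C9 each bear one hydrogen and are joined by a double bond. The whole step is drawn as `O=[C:5]1[CH:4]=[CH:9][C@H:6]1c1ccco1>>O=[C:5]=[CH:4]/[CH:9]=[CH:6]\c1ccco1`.

The step drawn here, read from left to right, is an electrocyclic ring opening of a cyclobutenone to a vinylketene.

The reactant, `O=[C:5]1[CH:4]=[CH:9][C@H:6]1c1ccco1`, is a four-membered carbocycle that holds a ketone and one carbon-carbon double bond. The product, `O=[C:5]=[CH:4]/[CH:9]=[CH:6]\c1ccco1`, has no such ring: its four former ring carbons now form an open chain. The bond that is gone is C5-C6. No new pair of atoms becomes bonded on the product side. C5-C4 rises to a double bond, and C5 is now the central carbon of the ketene, double-bonded to oxygen and to C4. C4-C9 drops to a single bond. C9-C6 rises to a double bond, drawn with C4 and the furan ring on the same side, and C6 is a stereocentre no longer.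

Electronic energies in the gas phase are used throughout; the geometries come from B3LYP-D3(BJ)/def2-SVP and stay the same at both levels; a reaction energy is the difference between the minima at the two ends of the path.

This step's reaction energy reads -12.6 kcal/mol at B3LYP-D3(BJ)/def2-SVP and -13.3 kcal/mol at B3LYP-D3(BJ)/def2-TZVP; that is a shift of -0.7 kcal/mol.

In this class, with 127 steps counted, shifts run from -2.2 kcal/mol to -1.0 kcal/mol in eight cases of ten, with a median of -1.7 kcal/mol; this step, one of those counted, lies over that span.

As to a further step of the class, the class's rule gives its reaction energy at B3LYP-D3(BJ)/def2-TZVP as the one at B3LYP-D3(BJ)/def2-SVP less 1.7 kcal/mol, usually to within 0.7 kcal/mol, as far as that span reaches from the median; the margin tells how well the one level can stand in for the other in this class, not how accurate either is.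

This step by the rule: -12.6 kcal/mol less 1.7 kcal/mol comes to -14.3 kcal/mol, against -13.3 kcal/mol at B3LYP-D3(BJ)/def2-TZVP; the difference, 1.0 kcal/mol, is outside the margin.

How often such an estimate holds was counted on some computed cases of the class; for further cases it may hold less often.

This step's reaction energy is better taken from ωB97M-V/def2-TZVP, which on the same geometries gives -6.3 kcal/mol.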